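Groups on the reacting atoms come first, read straight off the drawing: `C[N:3]1[C:7](=O)[CH2:9][C@H:1]1c1cccc(F)c1>>C[N:3]=[C:7]=O.Fc1cccc([CH:1]=[CH2:9])c1`. N3 carries a methyl group, C7 a carbonyl oxygen, C9 two hydrogens, and C1 one hydrogen plus a phenyl ring with fluorine meta to the ring carbon bonded to C1. The step drawn here, read from left to right, is a [2+2] cycloreversion of a beta-lactam to an alkene and an isocyanate. Left side: one molecule, `C[N:3]1[C:7](=O)[CH2:9][C@H:1]1c1cccc(F)c1`, a cyclic amide with a four-membered ring. Its bonds to keep in mind: N3 is joined to C7 and to C1, and C9 links C7 to C1. C1 is a stereocentre as drawn. Right side: two separate molecules. `C[N:3]=[C:7]=O` is methyl isocyanate, and it holds N3, C7 and the carbonyl oxygen. `[CH2:9]=[CH:1]c1cccc(F)c1` is the alkene, meta-fluorostyrene, and it holds C1, C9 and the fluorinated ring. Two bonds break: C9-C7 and C1-N3. No pair of atoms gets joined that was not joined on the left. What is new on the right is double-bond order: C9-C1 rises to a double bond, and N3-C7 rises to a double bond. C1 is no stereocentre in the alkene. The energies are electronic, in the gas phase; a reaction energy is the difference between the separate, relaxed molecules of the two sides; the geometries come from B3LYP-D3(BJ)/def2-SVP and stay the same at both levels. This step's reaction energy reads 15.5 kcal/mol at M06-2X/def2-TZVP and 18.7 kcal/mol at ωB97M-V/def2-TZVP; that is a shift of +3.2 kcal/mol. For this class (46 counted steps), the shift has its median at +2.5 kcal/mol; +1.6 kcal/mol to +3.2 kcal/mol holds eight of ten; among those counted, this step lies at the upper end of that span. Given a further step of the class, add 2.5 kcal/mol to the value at M06-2X/def2-TZVP, and the result estimates that step's reaction energy at ωB97M-V/def2-TZVP, usually to within 0.9 kcal/mol (how far that span reaches from its median); it is the shift's spread that the margin measures: how near either level comes to the true value is another matter. On this step: 15.5 kcal/mol plus 2.5 kcal/mol gives 18.0 kcal/mol; the calculation at ωB97M-V/def2-TZVP has 18.7 kcal/mol; the difference, 0.7 kcal/mol, is inside the margin.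

How often such an estimate holds was counted on some computed cases of the class; for further cases it may hold less often.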